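`Fc1cccc([N:2]=[N+:1]=[N-:6])c1.O=[N+]([O-])[C:9]1=[CH:8]CCC1`

Study notes, azide step. Five atoms make up the ring in which the bonds change: N2, N1 and N6 of the azide, C8 and C9 of the alkene. The reaction as drawn: `Fc1cccc([N:2]=[N+:1]=[N-:6])c1.O=[N+]([O-])[C:9]1=[CH:8]CCC1>>O=[N+]([O-])[C@:9]12CCC[C@H:8]1[N:6]=[N:1][N:2]2c1cccc(F)c1`. The step drawn here, read from left to right, is a 1,3-dipolar cycloaddition of an azide to an alkene.

Left side, reading the drawing atom by atom. In `[N-:6]=[N+:1]=[N:2]c1cccc(F)c1` the chain of three nitrogens hangs off a benzene ring through N2, and that ring has a fluorine meta to the chain. N1 is the middle nitrogen and bears the formal plus charge; N6 is the terminal nitrogen and bears the formal minus charge. In `O=[N+]([O-])[C:9]1=[CH:8]CCC1` there is a carbocycle of five atoms, and its double bond is C9-C8. The nitro group stands on C9, and C8 carries one hydrogen.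

Right side: `O=[N+]([O-])[C@:9]12CCC[C@H:8]1[N:6]=[N:1][N:2]2c1cccc(F)c1`. Two new bonds appear in it. N2-C9 forms, joining the nitrogen that bears the aryl ring to the carbon that bears the nitro group. N6-C8 forms, joining the terminal nitrogen to the carbon with the hydrogen. C9-C8 drops to a single bond. N2-N1 drops to a single bond as well. The new ring of N2, N1, N6, C8 and C9 shares C9-C8 with the carbocycle. In the drawing of the product, N6 and N1 are joined by a double bond and carry no formal charge. C8 and C9 are stereocentres there.

Conventions before any numbers. For the energies: unless something else is named, barriers are counted from the complex of the two partners and given in electronic energy, in the gas phase, at B3LYP-D3(BJ)/def2-SVP. For the bonds, by bond order is meant the Wiberg bond order in the IAO basis, by charge the IAO charge. The path runs in one stage.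

The pairs to watch on the way are N2 with C9 and N6 with C8. Once 2% of the stretch of the path in which the bonds change lies behind, the electronic energy at B3LYP-D3(BJ)/def2-SVP in the gas phase has come to 8.7 kcal/mol above the complex of the two partners; N2-C9 measures 2.55 Å (bond order 0.05), N6-C8 measures 2.52 Å (0.06).

Where does the transition state lie? 42% of the stretch of the path in which the bonds change lies before the transition state. How high is that saddle point? The climb comes out as an 18.5 kcal/mol barrier in electronic energy above the complex of the two partners at B3LYP-D3(BJ)/def2-SVP in the gas phase. Beside it stands a 22.7 kcal/mol barrier in electronic energy above the complex of the two partners at ωB97M-V/def2-TZVP//B3LYP-D3(BJ)/def2-SVP in the gas phase. How far have the two forming bonds got there, judged by bond order? The two forming bonds have made 35% of their change in bond order at the transition state, on average: by that measure (under 40% early, over 60% late) it is early; where it lies on the way, in per cent of the stretch, is another measure.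

Back to N2-C9 and N6-C8, now on the other side of the saddle point. Once 48% of the stretch of the path in which the bonds change lies behind, the electronic energy at B3LYP-D3(BJ)/def2-SVP in the gas phase has come to 18.0 kcal/mol above the complex of the two partners; N2-C9 measures 2.14 Å (bond order 0.35), N6-C8 measures 1.95 Å (0.51).

The path goes on beyond the point at 48% of that stretch: the energy there is still 39.3 kcal/mol above the minimum at the product end of the path. Over the whole step the calculation finds a reaction energy that comes to -21.3 kcal/mol in electronic energy between the minima at the two ends of the path at B3LYP-D3(BJ)/def2-SVP in the gas phase.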